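As drawn, the reaction `CC[C@:3]1(CC#N)[CH2:6][C:7](=O)[O:4]1>>CC[C:3](CC#N)=[O:4].O=[C:7]=[CH2:6]` has an ethyl group and a cyanomethyl group on C3, right at the reacting bonds. The step drawn here, read from left to right, is a [2+2] cycloreversion of a beta-lactone to a ketene and a carbonyl compound.

The reactant `CC[C@:3]1(CC#N)[CH2:6][C:7](=O)[O:4]1` is one molecule built on a four-membered ring of C3, C6, C7 and O4. C3 is a quaternary carbon: it carries the ethyl group, the cyanomethyl group, the ring oxygen O4 and the ring methylene C6. These are four different groups, and the drawing gives C3 a defined configuration. C6 is a plain methylene, with two hydrogens and no substituent. C7 is the carbonyl carbon of the ring: it bears an exocyclic oxygen and is bonded to both C6 and O4, so O4 is the ester oxygen of the lactone. The cyano group stands on the side chain, one methylene away from C3, and none of its bonds is among those that change. The same goes for the ethyl group.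

Two ring bonds break, C6-C3 and O4-C7, and these two share no atom. The ring is thereby cut into two pieces of two ring atoms each, so one molecule on the left gives two on the right. One product is `CC[C:3](=[O:4])CC#N`, a ketone: the C3-O4 bond rises to a double bond, and C3 now bears that oxygen, the ethyl group and the cyanomethyl group, and is no stereocentre. The other product is the ketene `[CH2:6]=[C:7]=O`: the C6-C7 bond rises to a double bond, and C7 bears its exocyclic oxygen and the methylene end C6.

B3LYP-D3(BJ)/def2-SVP, gas phase, for energies, geometries and harmonic frequencies alike; in this class one molecule passes through the saddle point, and both barriers count from the reactant at its lowest located minimum. Added here is the change in zero-point energy, the energy that a molecule's vibrations keep even at absolute zero. The barrier goes from 54.2 kcal/mol in electronic energy to 51.1 kcal/mol with zero-point energy: by -3.1 kcal/mol. In the 166 reactions counted for this class the median correction is -3.0 kcal/mol, four in five from -3.5 kcal/mol to -2.6 kcal/mol. A margin of 0.5 kcal/mol around the electronic barrier less 3.0 kcal/mol took in at least four in five of these reactions: keep it for a further reaction. Here: 54.2 kcal/mol less 3.0 kcal/mol leaves 51.2 kcal/mol, against 51.1 kcal/mol computed: 0.1 kcal/mol apart, inside the margin.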